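How far along its path does the saddle point of this step lie, and where does that place the step among its like?

At the reactant end of the path, before any bond has started to change, the whole change stands drawn as `O=[c:5]1[o:2][n:1][c:7](-[c:3]2ccc(-c3ccc(Br)cc3)nc2)[o:6]1>>O=[C:5]=[O:2].Brc1ccc(-c2cc[c:3]([N:1]=[C:7]=[O:6])cn2)cc1`. As drawn, from left to right, this step is a loss of carbon dioxide from a dioxazolone to an isocyanate (the Lossen type).

The reactant `O=[c:5]1[o:2][n:1][c:7](-[c:3]2ccc(-c3ccc(Br)cc3)nc2)[o:6]1` is one molecule with three rings in a row: the dioxazolone ring, a pyridine ring and a benzene ring. The dioxazolone ring is five-membered and runs C5, O2, N1, C7, O6 and back to C5. C5 is the carbonyl carbon of that ring: it carries an exocyclic oxygen by a double bond, and its ring neighbours are O2 and O6. N1 carries no substituent; its neighbours are O2 and C7. C7 stands between N1 and O6, and its third neighbour is C3, a carbon of the pyridine ring. The two ring neighbours of C3 are carbons that each bear a hydrogen, and one of them is bonded to the pyridine nitrogen. Para to C3, on the carbon next to the pyridine nitrogen, sits a phenyl group, and this phenyl group has a bromine para to the bond that joins it to the pyridine.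

The product end holds two molecules, carbon dioxide `O=[C:5]=[O:2]` and the isocyanate `[O:6]=[C:7]=[N:1][c:3]1ccc(-c2ccc(Br)cc2)nc1`. One bond forms and three break. C3-N1 forms, and it puts the pyridine ring on nitrogen. C3-C7 breaks, and it takes the pyridine ring off carbon. N1-O2 breaks and C5-O6 breaks, and these two cuts open the five-membered ring in two places. C5 leaves with O2 and the exocyclic oxygen as carbon dioxide. N1, C7 and O6 stay on the pyridine ring as the isocyanate group, with N1 and C7 still joined. C7-O6 rises to a double bond, and O2-C5 rises to a double bond. The pyridine ring beyond C3, the phenyl group and the bromine are drawn alike on both sides.

At B3LYP-D3(BJ)/def2-SVP in the gas phase: electronic energies, counted from the minimum at the reactant end of the path; a bond's progress is the share made of its change in Wiberg bond order between the path's two ends. The step has a barrier of 42.0 kcal/mol and a reaction energy of -46.2 kcal/mol. The saddle point has C3-N1 at 2.15 Å (bond order 0.17), C3-C7 at 1.52 Å (bond order 0.86), N1-O2 at 1.93 Å (bond order 0.35) and C5-O6 at 2.11 Å (bond order 0.21). At the saddle point the four forming and breaking bonds have come 45% of their way on the mean; its class, 65 steps computed alike, has a median of 45%, with eight of ten from 44% to 46%: this step lies at that median. Cut in two at their median reaction energy, -46.0 kcal/mol, these steps stand so: the more downhill half has its saddle points at a median of 45%, the other half at 46%: within a point of each other: in this class the two halves do not part; this step is of the more downhill half. Taken class by class, 87 classes computed alike: the classes' saddle points lie at a median of 27% in the third with the most downhill median reaction energies (-107.9 kcal/mol to -31.5 kcal/mol), 39% in the middle third, 51% in the third at the uphill end (-9.5 kcal/mol to +39.7 kcal/mol); this step's class, at -46.0 kcal/mol, belongs to the first third; for related steps textbooks know this direction, the more downhill the earlier the saddle point, as the Hammond postulate. A next step of this step's class has one point to allow for around the class's median: eight of ten or more of its steps keep within that.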